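`CO/[CH:9]=[CH:2]/[CH:6]=[CH2:3].CO/[CH:7]=[CH:8]/[N+](=O)[O-]`

Notes to self on the ring where the bonds change: at the saddle point the reacting atoms C3, C6, C2, C9, C8 and C7 form a ring of six, in the exo arrangement. The diene is `[CH2:3]=[CH:6]/[CH:2]=[CH:9]/OC`, with a methoxy group on C9 and a plain methylene end at C3. Its partner is `CO/[CH:7]=[CH:8]/[N+](=O)[O-]`, with a methoxy group on C7 and the nitro group on C8. The whole step, with labels, is `CO/[CH:9]=[CH:2]/[CH:6]=[CH2:3].CO/[CH:7]=[CH:8]/[N+](=O)[O-]>>CO[C@@H:9]1[CH:2]=[CH:6][CH2:3][C@H:7](OC)[C@H:8]1[N+](=O)[O-]`.

Reading the drawn structures: C3-C7 forms and C9-C8 forms. C6-C2 rises to a double bond. C3-C6 drops to a single bond, C2-C9 drops to a single bond, and C7-C8 drops to a single bond. The product `CO[C@H]1CC=C[C@@H](OC)[C@@H]1[N+](=O)[O-]` is a cyclohexene that carries the two methoxy groups on either side of the carbon with the nitro group.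

The saddle point and the minima on both sides were optimised at B3LYP-D3(BJ)/def2-SVP; each of the other levels is a single point on those structures. The questions I want answered for later: how high is the barrier at each of the named levels? What does each give for the reaction energy? How much does the dispersion term do here?

Convention before any energy: the level is B3LYP-D3(BJ)/def2-SVP in the gas phase and the energies are given in electronic energy, unless something else is named; a barrier is counted from the separated molecules.

Barriers to start with: with the saddle point and the minima on both sides kept as optimised at B3LYP-D3(BJ)/def2-SVP, the barrier in electronic energy above the separated molecules in the gas phase comes to 10.6 kcal/mol at B3LYP-D3(BJ)/def2-SVP, 20.4 kcal/mol at B3LYP/def2-SVP, 9.9 kcal/mol at B3LYP-D3(BJ)/6-31G(d) and 18.0 kcal/mol at M06-2X/def2-TZVP.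

Reaction energies next, in the same order of levels. At the geometry's own level the step comes with a reaction energy of -35.2 kcal/mol in electronic energy between the separate, relaxed molecules of the two sides at B3LYP-D3(BJ)/def2-SVP in the gas phase. Leaving out the dispersion term, I have a reaction energy of -26.7 kcal/mol in electronic energy between the separate, relaxed molecules of the two sides at B3LYP/def2-SVP//B3LYP-D3(BJ)/def2-SVP in the gas phase. With the other basis set the calculation gives a reaction energy of -35.7 kcal/mol in electronic energy between the separate, relaxed molecules of the two sides at B3LYP-D3(BJ)/6-31G(d)//B3LYP-D3(BJ)/def2-SVP in the gas phase. The remaining level yields a reaction energy of -36.2 kcal/mol in electronic energy between the separate, relaxed molecules of the two sides at M06-2X/def2-TZVP//B3LYP-D3(BJ)/def2-SVP in the gas phase.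

Now the shifts of the barrier against the geometry's own level. On the dispersion term: at B3LYP-D3(BJ)/def2-SVP, in electronic energy, the D3(BJ) dispersion term lowers the barrier, counted from the separated molecules, by 9.8 kcal/mol. On the change of basis set: set against B3LYP-D3(BJ)/def2-SVP, B3LYP-D3(BJ)/6-31G(d)//B3LYP-D3(BJ)/def2-SVP moves the barrier, counted from the separated molecules, by 0.7 kcal/mol, which counts as about the same, both in electronic energy in the gas phase. And for the remaining level: set against B3LYP-D3(BJ)/def2-SVP, M06-2X/def2-TZVP//B3LYP-D3(BJ)/def2-SVP raises the barrier, counted from the separated molecules, by 7.4 kcal/mol, both in electronic energy in the gas phase.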